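In `CO[c:4]1[cH:5][cH:6]o[cH:3]1.C[CH:2]=[O:9]>>CO[C:4]1=[CH:5][C@H:6]2O[C@@H:3]1[O:9][C@@H:2]2C`, a methoxy group stands on C4 of the furan, directly beside the ring carbon C3, and a methyl group stands on C2 of acetaldehyde. As drawn, from left to right, this step is a hetero-Diels-Alder reaction of a diene with a heterodienophile.

The furan is a five-membered ring of one oxygen and the carbons C3, C4, C5 and C6, drawn with the double bonds C4-C3 and C6-C5. C3 and C6 are the two ends of the diene; each is bonded to the ring oxygen and bears one hydrogen. Acetaldehyde contributes its carbonyl group, with C2 as the carbon, bearing one hydrogen, and O9 as the oxygen. The right side is a single bicyclic molecule with C3 and C6 as its bridgeheads. Two bonds form: C6-C2 is a new carbon-carbon bond and C3-O9 is a new carbon-oxygen bond. C2-O9 drops to a single bond. C4-C3 drops to a single bond, C6-C5 drops to a single bond, and C5-C4 rises to a double bond. The methoxy group of the product stands on a doubly bonded carbon. C3 bears two oxygens, the furan oxygen and O9, and C2 bears O9, C6, the methyl group and a hydrogen. The three bridges between C3 and C6 are the furan oxygen, the pair C4 and C5, and the pair O9 and C2.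

The geometries come from B3LYP-D3(BJ)/def2-SVP and stay the same at both levels; the comparison is of electronic energies in the gas phase; each reaction energy is taken between the separate, relaxed molecules of the two sides. For this step the calculation gives a reaction energy of 6.3 kcal/mol at B3LYP/def2-SVP and of 0.8 kcal/mol at B3LYP-D3(BJ)/def2-SVP; that is a shift of -5.5 kcal/mol. In this class, with 648 steps counted, the same change of level shifts the reaction energy by -6.7 kcal/mol in the median, by -8.3 kcal/mol to -5.1 kcal/mol in eight of ten; this step, one of those counted, lies inside that span. As to a further step of the class, its reaction energy at B3LYP/def2-SVP less 6.7 kcal/mol stands for the one at B3LYP-D3(BJ)/def2-SVP, allowing 1.6 kcal/mol (how far that span reaches from its median); the margin tells how well the one level can stand in for the other in this class, not how accurate either is. For this step the rule yields 6.3 kcal/mol less 6.7 kcal/mol, that is -0.4 kcal/mol, where B3LYP-D3(BJ)/def2-SVP gives 0.8 kcal/mol; the two values lie 1.2 kcal/mol apart, inside the margin. On the same geometries the more reliable ωB97M-V/def2-TZVP gives this step a reaction energy of -3.6 kcal/mol. In electronic energy the step is therefore downhill, not uphill.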